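What is "the barrier" of the step below, and how does its number move with the starting point of the count, the level of theory and the medium?

The bonds to be made and broken stand in the labelled reaction `C[Si](C)(C)/[CH:1]=[CH:4]/[CH2:5][SiH3:7]>>C[Si](C)(C)[C@@H:1]([CH:4]=[CH2:5])[SiH3:7]`: Si7-C1 forms and Si7-C5 breaks. In the same step, C5-C4 rises to a double bond and C4-C1 drops to a single bond. The silicon atom Si7 thus passes from one end of the three-carbon chain to the other. C1 carries the trimethylsilyl group in the reactant, and in the product it carries Si7 as well. As drawn, from left to right, this step is a 1,3-silyl shift of an allylsilane.

How high is the saddle point of this step, from where is that height counted, and how far does the number shift with the method and with a solvent? For the energies that come now, barriers are counted from the reactant at its lowest located minimum; unless something else is named they are given in electronic energy, in the gas phase, at ωB97M-V/def2-TZVP//B3LYP-D3(BJ)/def2-SVP. The calculation gives the step a 46.1 kcal/mol barrier in electronic energy above the reactant at its lowest located minimum at ωB97M-V/def2-TZVP//B3LYP-D3(BJ)/def2-SVP in the gas phase.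

The starting point comes next. The reactant is a single molecule. The minimum at the reactant end of the path is a starting point of its own. Counted from it, the step has a 46.1 kcal/mol barrier in electronic energy above the minimum at the reactant end of the path at ωB97M-V/def2-TZVP//B3LYP-D3(BJ)/def2-SVP in the gas phase.

The level of theory is the next thing to vary, and on the geometries optimised at B3LYP-D3(BJ)/def2-SVP, the saddle point's and those of the minima on both sides, the barrier in electronic energy above the reactant at its lowest located minimum in the gas phase comes to 48.1 kcal/mol at B3LYP-D3(BJ)/def2-SVP, 46.4 kcal/mol at M06-2X/6-31G(d), 44.5 kcal/mol at M06-2X/def2-TZVP, 48.9 kcal/mol at ωB97X-D/def2-SVP and 46.1 kcal/mol at ωB97M-V/def2-TZVP. How far does each level stand from the one that built the geometries? Set against B3LYP-D3(BJ)/def2-SVP, M06-2X/6-31G(d)//B3LYP-D3(BJ)/def2-SVP lowers the barrier, counted from the reactant at its lowest located minimum, by 1.7 kcal/mol, both in electronic energy in the gas phase, and set against B3LYP-D3(BJ)/def2-SVP, M06-2X/def2-TZVP//B3LYP-D3(BJ)/def2-SVP lowers the barrier, counted from the reactant at its lowest located minimum, by 3.6 kcal/mol, both in electronic energy in the gas phase. In a third comparison, set against B3LYP-D3(BJ)/def2-SVP, ωB97X-D/def2-SVP//B3LYP-D3(BJ)/def2-SVP moves the barrier, counted from the reactant at its lowest located minimum, by 0.8 kcal/mol, which counts as about the same, both in electronic energy in the gas phase.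

What does a continuum medium do to the barrier? Going from the gas phase to a conductor-like polarizable continuum model of acetonitrile at B3LYP-D3(BJ)/def2-SVP, in electronic energy, moves the barrier, counted from the reactant at its lowest located minimum, by 0.4 kcal/mol, which counts as about the same, and going from the gas phase to the SMD (solvation model based on density) continuum model of acetonitrile at B3LYP-D3(BJ)/def2-SVP, in electronic energy, moves the barrier, counted from the reactant at its lowest located minimum, by 0.3 kcal/mol, which counts as about the same. With the other solvent, going from the gas phase to a conductor-like polarizable continuum model of toluene at B3LYP-D3(BJ)/def2-SVP, in electronic energy, moves the barrier, counted from the reactant at its lowest located minimum, by 0.2 kcal/mol, which counts as about the same, and going from the gas phase to the SMD (solvation model based on density) continuum model of toluene at B3LYP-D3(BJ)/def2-SVP, in electronic energy, moves the barrier, counted from the reactant at its lowest located minimum, by 0.1 kcal/mol, which counts as about the same.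

Where does the step lead? The step shows a reaction energy in electronic energy between the minima at the two ends of the path at B3LYP-D3(BJ)/def2-SVP in the gas phase that comes to -0.7 kcal/mol. The step has a reaction energy in electronic energy between the minima at the two ends of the path at ωB97M-V/def2-TZVP//B3LYP-D3(BJ)/def2-SVP in the gas phase that comes to -0.8 kcal/mol.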